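`N#C[C:3]#[N+:2][O-:5].CC(=O)O[CH:6]=[C:4](C)C>>CC(=O)O[C@H:6]1[O:5][N:2]=[C:3](C#N)[C:4]1(C)C`

`N#C[C:3]#[N+:2][O-:5].COC(=O)[CH:6]=[C:4](C)C>>COC(=O)[C@@H:6]1[O:5][N:2]=[C:3](C#N)[C:4]1(C)C`

As drawn, from left to right, either reaction is a 1,3-dipolar cycloaddition of a nitrile oxide to an alkene.

The acetoxy member and the methoxycarbonyl member share one nitrile oxide: a chain of C3, N2 and O5, with a cyano group on C3, a formal positive charge on N2 and a formal negative charge on O5. They also share the core of the alkene: C4 carries two methyl groups and is double-bonded to C6, which carries one hydrogen. In both reactions two bonds form, C3-C4 and O5-C6. C4-C6 drops to a single bond. C3-N2, drawn triple in the nitrile oxide, is drawn double in the product. No bond breaks. The one group that is changed sits on C6, an atom that gains a bond: in the acetoxy member C6 carries an acetoxy group, attached through its single-bonded oxygen, and in the methoxycarbonyl member a methoxycarbonyl group, attached through its carbonyl carbon. Each product is a five-membered ring of O5, N2, C3, C4 and C6, with a double bond between N2 and C3. The cyano group stands on C3, the two methyl groups on C4, and the changed group on C6.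

The zero of both barriers is the separated molecules; every barrier below is an electronic energy in the gas phase; one set of geometries, from B3LYP-D3(BJ)/def2-SVP, serves both levels; no lower barrier is named where the two lie within 1.0 kcal/mol.

At B3LYP/def2-SVP one finds a barrier of 17.7 kcal/mol for the acetoxy member and of 19.8 kcal/mol for the methoxycarbonyl member; the acetoxy member's is the lower by 2.1 kcal/mol.

The acetoxy member's barrier stands at 9.5 kcal/mol and the methoxycarbonyl member's at 11.3 kcal/mol at B3LYP-D3(BJ)/def2-SVP; the gap is 1.8 kcal/mol, and the lower barrier is the acetoxy member's.

From B3LYP/def2-SVP to B3LYP-D3(BJ)/def2-SVP the acetoxy member's barrier moves by -8.2 kcal/mol and the methoxycarbonyl member's by -8.5 kcal/mol; the gap, the methoxycarbonyl member's barrier less the acetoxy member's, goes from +2.1 kcal/mol to +1.8 kcal/mol: a move of 0.3 kcal/mol.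

With 781 pairs of 884 reactions of this class counted, barriers move by 7.6 kcal/mol in the median, gaps by 0.5 kcal/mol, each taken without its sign; in eight of ten pairs the gap moves by 1.2 kcal/mol at most; of the 420 pairs whose gap is called at B3LYP/def2-SVP, the order is kept at B3LYP-D3(BJ)/def2-SVP by 353, turned round by 8 and too close to call for 59; this pair is one of those counted.

Should a further pair of this class come up, carry the gap over from B3LYP/def2-SVP to B3LYP-D3(BJ)/def2-SVP unchanged and allow 1.2 kcal/mol, which covers eight cases of ten; against a gap's 0.5 kcal/mol, a barrier's own median move is 7.6 kcal/mol: twice as much or more; these numbers are on the change of level alone, not on how true either level is.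

Worked on this pair: a move of 0.3 kcal/mol, within the 1.2 kcal/mol that eight of ten keep; the pair's order holds: the acetoxy member has the lower barrier at B3LYP/def2-SVP and at B3LYP-D3(BJ)/def2-SVP.

How often such an estimate holds was counted on some computed cases of the class; for further cases it may hold less often.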